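Question: how high is the barrier, and what does the transition state look like, when `[CH2:6]=[CH2:2]` adds to `[H]/N=[C:7]1/NC(=O)[CH:8]1[OH:5]` to give the open-chain product `[H]/N=C(\CC)NC(=O)C=O`?

On seeing the structures, the forecaster pictured a single cyclic shift of electrons in which the alkene takes up a carbon at one end and the hydroxyl hydrogen at the other. The drawn structures set the frame. C2-C7 and C6-H5 form, O5-H5 and C7-C8 break, and the four-membered ring of the hydroxy compound opens. C8-O5 rises to a double bond, and C2-C6 drops to a single bond.

The forecaster reasoned that opening the small ring would pay back part of the cost of breaking C7-C8. It reasoned that the new carbonyl group at C8 would add to that payback. The nitrogen atoms around C7 were expected to steady whatever partial charges develop there. Against this, the forecaster judged the plain alkene to be a poor acceptor of the group transfer, and it thought that the hydroxyl hydrogen would be given up reluctantly. The barrier was therefore expected to be that of a thermally demanding pericyclic group transfer. The forecaster assumed a strongly exothermic reaction, so the new carbon-carbon bond should still be long at the saddle point. The breaking ring bond should already be considerably stretched, the forecaster argued. With forming partly advanced and breaking moderately advanced, the forecaster concluded that the transition state would be central.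

Now the calculation, beginning with names: partner A is `[H]/N=[C:7]1/NC(=O)[CH:8]1[OH:5]`, which bears H5, O5, C7 and C8, and partner B is `[CH2:6]=[CH2:2]`, which bears C2 and C6. At the saddle point the reacting atoms form a ring of six atoms, and the path runs in one stage. The geometry comes before any energy. The optimised saddle point has C2-C7 measuring 2.18 Å at the transition state, against C2-C7 measuring 1.51 Å at the product end of the path. The blind forecast of 2.20 Å for C2-C7 at the transition state was 0.02 Å too long, which counts as a hit. The ring bond starts as C7-C8 measuring 1.55 Å at the reactant end of the path, and the calculation finds C7-C8 measuring 2.08 Å at the transition state. For this bond, the forecast of 2.02 Å for C7-C8 was 0.06 Å too short, which counts as a hit. The hydrogen in flight sits between its two neighbours, with O5-H5 measuring 1.23 Å and C6-H5 measuring 1.32 Å.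

How far have the bonds come? A convention is needed here: charges are IAO charges and bond orders are Wiberg bond orders in the IAO basis, at B3LYP-D3(BJ)/def2-SVP. On that footing, C2-C7 has made 39% of its change in bond order at the transition state, and C7-C8 has made 55% of its change in bond order. For the hydrogen transfer, at the transition state, O5-H5 and C6-H5 are about equally far along. Over the whole set, on average the four forming and breaking bonds stand at 47% of their change in bond order at the transition state. As to the place of the saddle point on the path, the blind forecast that the transition state would be central holds: this is a central transition state.

The energies remain, and their convention is stated once: the level is ωB97M-V/def2-TZVP//B3LYP-D3(BJ)/def2-SVP in the gas phase and the energies are given in electronic energy, unless something else is named; a barrier is counted from the separated molecules. Splitting the climb between the two molecules, the analysis yields an electronic distortion energy of partner A of 66.6 kcal/mol at B3LYP-D3(BJ)/def2-SVP in the gas phase. The alkene contributes an electronic distortion energy of partner B of 12.7 kcal/mol at B3LYP-D3(BJ)/def2-SVP in the gas phase. Set against these costs is an electronic interaction energy of -31.7 kcal/mol between the two distorted partners at the transition state at B3LYP-D3(BJ)/def2-SVP in the gas phase. The geometry level itself has a barrier of 47.7 kcal/mol in electronic energy above the separated molecules at B3LYP-D3(BJ)/def2-SVP in the gas phase. The answer to the question of height is a barrier of 59.8 kcal/mol in electronic energy above the separated molecules at ωB97M-V/def2-TZVP//B3LYP-D3(BJ)/def2-SVP in the gas phase. The blind forecast of 29.0 kcal/mol for the barrier in electronic energy above the separated molecules at ωB97M-V/def2-TZVP//B3LYP-D3(BJ)/def2-SVP in the gas phase was 30.8 kcal/mol too low.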